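The diene `[CH2:9]=[CH:3][C:2](=[CH2:5])Br` carries a bromine on C2, one of its two inner carbons; its ends C5 and C9 are plain methylene groups. The other molecule, `O=C1[CH:6]=[CH:4]CO1`, is a five-membered lactone. Its ring double bond C4-C6 has the carbonyl carbon next to C6 and the ring methylene next to C4.

Which bonds must change? C9-C4 forms and C5-C6 forms. C3-C2 rises to a double bond, while C9-C3, C2-C5 and C4-C6 each drop to a single bond. The product `O=C1OC[C@@H:4]2[CH2:9][CH:3]=[C:2](Br)[CH2:5][C@H:6]12` has a six-membered ring joined to the lactone along C4-C6. At the saddle point the reacting atoms make a ring of six, in the endo arrangement.

How high should the climb be? The forecaster reasoned that the neighbouring carbonyl draws electron density from C4 and C6 and would ease the addition. It thought that an alkene locked in a ring with a substituent on each carbon would be a sluggish partner. The bromine was expected to change the electronic match hardly at all. The forecaster also assumed that the diene would pay for turning into its s-cis form.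

How much energy should be set free? The forecaster argued that trading two pi bonds for two sigma bonds would release a great deal. It thought that the lost conjugation of the lactone would take some of that back.

Now the convention: what follows is electronic energy at ωB97M-V/def2-TZVP on geometries from B3LYP-D3(BJ)/def2-SVP in the gas phase wherever nothing else is named, with each barrier counted from the separated molecules. For this saddle point the calculation finds a barrier of 20.8 kcal/mol in electronic energy above the separated molecules at ωB97M-V/def2-TZVP//B3LYP-D3(BJ)/def2-SVP in the gas phase. The blind forecast of 24.0 kcal/mol for the barrier in electronic energy above the separated molecules at ωB97M-V/def2-TZVP//B3LYP-D3(BJ)/def2-SVP in the gas phase came out 3.2 kcal/mol too high. Across the whole step comes a -44.8 kcal/mol reaction energy in electronic energy between the separate, relaxed molecules of the two sides at ωB97M-V/def2-TZVP//B3LYP-D3(BJ)/def2-SVP in the gas phase. As to that second quantity, the blind forecast of -36.0 kcal/mol for the reaction energy in electronic energy between the separate, relaxed molecules of the two sides at ωB97M-V/def2-TZVP//B3LYP-D3(BJ)/def2-SVP in the gas phase came out 8.8 kcal/mol too high.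

What do other levels make of the same saddle point? Keeping the structures of the saddle point and of the minima on both sides as B3LYP-D3(BJ)/def2-SVP gave them, the barrier in electronic energy above the separated molecules in the gas phase is 13.8 kcal/mol at B3LYP-D3(BJ)/def2-SVP, 18.1 kcal/mol at B3LYP-D3(BJ)/def2-TZVP, 20.3 kcal/mol at M06-2X/def2-TZVP, 12.4 kcal/mol at PBE0-D3(BJ)/def2-SVP and 20.8 kcal/mol at ωB97M-V/def2-TZVP. Taking the shifts one at a time, set against B3LYP-D3(BJ)/def2-SVP, B3LYP-D3(BJ)/def2-TZVP//B3LYP-D3(BJ)/def2-SVP raises the barrier, counted from the separated molecules, by 4.3 kcal/mol, both in electronic energy in the gas phase. Next, set against B3LYP-D3(BJ)/def2-SVP, M06-2X/def2-TZVP//B3LYP-D3(BJ)/def2-SVP raises the barrier, counted from the separated molecules, by 6.5 kcal/mol, both in electronic energy in the gas phase. By contrast, set against B3LYP-D3(BJ)/def2-SVP, PBE0-D3(BJ)/def2-SVP//B3LYP-D3(BJ)/def2-SVP lowers the barrier, counted from the separated molecules, by 1.4 kcal/mol, both in electronic energy in the gas phase.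

What does a surrounding medium do? Going from the gas phase to a conductor-like polarizable continuum model of toluene at B3LYP-D3(BJ)/def2-SVP, in electronic energy, moves the barrier, counted from the separated molecules, by 0.2 kcal/mol, which counts as about the same. With the other model of that solvent, going from the gas phase to the SMD (solvation model based on density) continuum model of toluene at B3LYP-D3(BJ)/def2-SVP, in electronic energy, moves the barrier, counted from the separated molecules, by 0.1 kcal/mol, which counts as about the same. For acetonitrile, going from the gas phase to a conductor-like polarizable continuum model of acetonitrile at B3LYP-D3(BJ)/def2-SVP, in electronic energy, moves the barrier, counted from the separated molecules, by 0.6 kcal/mol, which counts as about the same. Finally, going from the gas phase to the SMD (solvation model based on density) continuum model of acetonitrile at B3LYP-D3(BJ)/def2-SVP, in electronic energy, moves the barrier, counted from the separated molecules, by 0.8 kcal/mol, which counts as about the same.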